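`[H]/N=[CH:4]\[CH:2]=[C:1](/N)O`

The ring to start from is the one of four reacting atoms at the saddle point: C1, C2, C4 and H4, in the step `[H]/N=[CH:4]\[CH:2]=[C:1](/N)O>>N=[C:4]=[CH:2][CH:1](N)O`. Reading the left side: H4 is bonded to C4, C4 carries a double bond to nitrogen and a single bond to C2, and C2 is double-bonded to C1, which bears an amino group and a hydroxyl group. On the right side, the former H4 is bonded to C1, and C4 stands between nitrogen and C2 with a double bond on each side. So C1-H4 forms and C4-H4 breaks. C2-C4 rises to a double bond, and C1-C2 drops to a single bond. H4 passes between C4 and C1, two carbons that are each bonded to C2.

Open questions for later me: how high is the saddle point above the reactant? What is the energy between the two ends of the step? How far do those two numbers differ from level to level?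

The saddle point and the minima on both sides were optimised at B3LYP-D3(BJ)/def2-SVP in the gas phase; every other level is a single point on those structures. Unless something else is named, an energy here is an electronic energy at B3LYP-D3(BJ)/def2-SVP in the gas phase, and a barrier is counted from the minimum at the reactant end of the path. For the climb to the saddle point, the calculation gives a barrier of 73.1 kcal/mol in electronic energy above the minimum at the reactant end of the path at B3LYP-D3(BJ)/def2-SVP in the gas phase. The step as a whole comes to a 23.3 kcal/mol reaction energy in electronic energy between the minima at the two ends of the path at B3LYP-D3(BJ)/def2-SVP in the gas phase.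

Now the single points, one level at a time. The first keeps the basis set of the optimisation and gives a barrier of 73.4 kcal/mol in electronic energy above the minimum at the reactant end of the path at B3LYP/def2-SVP//B3LYP-D3(BJ)/def2-SVP in the gas phase. For the whole step it has a 22.9 kcal/mol reaction energy in electronic energy between the minima at the two ends of the path at B3LYP/def2-SVP//B3LYP-D3(BJ)/def2-SVP in the gas phase. Set against B3LYP-D3(BJ)/def2-SVP, B3LYP/def2-SVP//B3LYP-D3(BJ)/def2-SVP moves the barrier, counted from the minimum at the reactant end of the path, by 0.3 kcal/mol, which counts as about the same, both in electronic energy in the gas phase.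

The two remaining levels share a basis set of their own. Take M06-2X/def2-TZVP next, which has a barrier of 76.6 kcal/mol in electronic energy above the minimum at the reactant end of the path at M06-2X/def2-TZVP//B3LYP-D3(BJ)/def2-SVP in the gas phase. Its figure for the whole step is an 18.7 kcal/mol reaction energy in electronic energy between the minima at the two ends of the path at M06-2X/def2-TZVP//B3LYP-D3(BJ)/def2-SVP in the gas phase. Set against B3LYP-D3(BJ)/def2-SVP, M06-2X/def2-TZVP//B3LYP-D3(BJ)/def2-SVP raises the barrier, counted from the minimum at the reactant end of the path, by 3.5 kcal/mol, both in electronic energy in the gas phase.

Last comes ωB97M-V/def2-TZVP, with a barrier of 75.4 kcal/mol in electronic energy above the minimum at the reactant end of the path at ωB97M-V/def2-TZVP//B3LYP-D3(BJ)/def2-SVP in the gas phase. The whole step there comes to an 18.9 kcal/mol reaction energy in electronic energy between the minima at the two ends of the path at ωB97M-V/def2-TZVP//B3LYP-D3(BJ)/def2-SVP in the gas phase. Set against B3LYP-D3(BJ)/def2-SVP, ωB97M-V/def2-TZVP//B3LYP-D3(BJ)/def2-SVP raises the barrier, counted from the minimum at the reactant end of the path, by 2.3 kcal/mol, both in electronic energy in the gas phase.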